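What do the two computed barriers of this step come to, where does the step lie among its class, and what allowance belongs to a next step of that class?

In `C[C:2]1(C)[CH:1]=[CH:8][CH:4]=[C:6](c2ccncc2)[S:7]1>>C[C:2](C)=[CH:1]/[CH:8]=[CH:4]\[C:6](c1ccncc1)=[S:7]`, two methyl groups sit on C2, which is bonded to S7 and C1, and a pyridine ring sits on C6, joined through the ring carbon opposite its nitrogen, with S7 and C4 as the other neighbours of C6.

The step drawn here, read from left to right, is a six-electron ring opening of a 2H-thiopyran, in which the bond from sulfur to the saturated ring carbon breaks, to an open-chain thiocarbonyl compound with a cis middle double bond.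

The reactant is a ring of six atoms, C2, C1, C8, C4, C6 and S7, with double bonds at C1-C8 and C4-C6; C1, C8 and C4 each carry one hydrogen. The S7-C2 bond breaks. C1-C8 drops to a single bond, and C4-C6 drops to a single bond. New in the open chain are three double bonds: C2-C1 rises to a double bond, leaving C2 with its two methyl groups at the chain end; C8-C4 rises to a double bond in the middle; and S7-C6 rises to a double bond, leaving sulfur as the terminal atom of the thiocarbonyl group on C6, beside the pyridine ring.

Geometries from B3LYP-D3(BJ)/def2-SVP; on them electronic energies in the gas phase, barriers from the reactant at its lowest located minimum. +0.3 kcal/mol: by so much this step's barrier moves from B3LYP-D3(BJ)/def2-SVP, 23.8 kcal/mol, to B3LYP-D3(BJ)/def2-TZVP, 24.1 kcal/mol. The class's own record, 290 steps computed alike: a median move of +0.3 kcal/mol, eight of ten from +0.1 kcal/mol to +0.7 kcal/mol: this step lies inside that span. In the median the class hardly moves, by +0.3 kcal/mol: what matters is the allowance; the class's median added to the barrier at B3LYP-D3(BJ)/def2-SVP estimates the barrier at B3LYP-D3(BJ)/def2-TZVP for a next step computed alike, 0.4 kcal/mol being the allowance: eight of ten or more of the steps counted came within the allowance. This step's own barriers, 23.8 kcal/mol at B3LYP-D3(BJ)/def2-SVP and 24.1 kcal/mol at B3LYP-D3(BJ)/def2-TZVP, differ by 0.3 kcal/mol; the class's median added gives a sum of 24.1 kcal/mol, 0.0 kcal/mol away: within the allowance. The 290 steps counted include this step. This step's barrier is better taken from ωB97M-V/def2-TZVP, which on the same geometries gives 31.4 kcal/mol.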